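Start with what the drawing of `C[C:1](C)([CH:3]=O)[C:9](N)=[O:7]` shows. C1 is a quaternary carbon. It carries two methyl groups, the aldehyde carbon C3 and the amide carbon C9. C9 in turn holds the amino group and is double-bonded to O7. C3 keeps its own hydrogen and its own oxygen throughout. In the product `C[C:1](C)=[C:9](N)[O:7][CH:3]=O` the formyl group sits on O7, and C1 and C9 are joined by a double bond that still bears the two methyl groups at one end and the amino group at the other.

Written out as `C[C:1](C)([CH:3]=O)[C:9](N)=[O:7]>>C[C:1](C)=[C:9](N)[O:7][CH:3]=O`, the bookkeeping is short. C3-O7 forms. C1-C3 breaks. C9-C1 rises to a double bond, and C9-O7 drops to a single bond. The formyl carbon moves from C1 to O7 across C9, so the reacting atoms C1, C3, O7 and C9 close a ring of four atoms at the transition state.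

That leaves several things open. How high is the barrier for such a shift? Where along the path does the transition state lie? Does the path run through one stage or through several? And at which points do the two bonds to C3 reach the middle of their change?

Two conventions are needed for reading the path. For the bonds, by bond order is meant the Wiberg bond order in the IAO basis, by charge the IAO charge. For the energies, what follows is electronic energy at B3LYP-D3(BJ)/def2-SVP in the gas phase wherever nothing else is named, with each barrier counted from the minimum at the reactant end of the path.

Now follow C3, the atom that changes partners, and look at its distance to O7 and to C1 near the reactant end. In the calculation, at 3% of the stretch of the path in which the bonds change the electronic energy at B3LYP-D3(BJ)/def2-SVP in the gas phase is 15.3 kcal/mol above the minimum at the reactant end of the path, with C3-O7 at 2.32 Å (bond order 0.06), C1-C3 at 1.62 Å (0.87).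

On the shape of the path as a whole, the path runs in one stage. As for the top of it, the transition state comes at 50% of the stretch of the path in which the bonds change, and judged by how far the bond changes have come, the transition state is central.

What does the calculation say on the two bonds to C3 taken one by one? For the new bond, C3-O7 reaches half of its change at 50% of the stretch of the path in which the bonds change. For the old one, C1-C3 reaches half of its change at 43% of that stretch.

Beyond the top, the thing to look at is again C3 between its two partners, now on the product side. The computed path shows that at 76% of the stretch of the path in which the bonds change the electronic energy at B3LYP-D3(BJ)/def2-SVP in the gas phase is 41.5 kcal/mol above the minimum at the reactant end of the path, with C3-O7 at 1.43 Å (bond order 0.88), C1-C3 at 2.49 Å (0.06).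

What remains is the height of the climb itself. The formyl shift has a 51.6 kcal/mol barrier in electronic energy above the minimum at the reactant end of the path at B3LYP-D3(BJ)/def2-SVP in the gas phase. A single-point energy on the same geometries yields a 53.8 kcal/mol barrier in electronic energy above the minimum at the reactant end of the path at ωB97M-V/def2-TZVP//B3LYP-D3(BJ)/def2-SVP in the gas phase.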